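Question: for the addition of `[CH:2]#[N+:9][CH2-:3]` to `[CH2:6]=[C:1](C)NC(C)=O`, name the bonds that change and follow them along the computed path from the reactant end to the product end.

Answer. Two bonds have to be made. C2-C1 forms, and C3-C6 forms. No bond is broken outright. The labelled reaction is `[CH:2]#[N+:9][CH2-:3].CC(=O)N[C:1](C)=[CH2:6]>>CC(=O)N[C@@:1]1(C)[CH:2]=[N:9][CH2:3][CH2:6]1`.

In the small partner, `[CH:2]#[N+:9][CH2-:3]`, the nitrogen N9 stands between the two carbon ends. It carries the formal positive charge, and C3 carries the formal negative one. In the alkene partner, `CC(=O)N[C:1](C)=[CH2:6]`, C1 bears a methyl group and the nitrogen of the acetamide group, while C6 is an unsubstituted methylene end. C1-C6 is drawn as a double bond in the alkene and drops to a single bond in the product, while C2-N9 drops from a triple bond to a double bond. The product `CC(=O)N[C@@]1(C)C=NCC1` holds a ring of five atoms, in which a double bond between carbon and nitrogen remains. The carbon that bears the methyl and amide groups has become a stereocentre with four different neighbours.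

Four things are open. Does the path run through an intermediate? Where on it does the transition state lie? How high is the barrier? How far has each of the two new bonds come at each place?

Two conventions are needed for what comes next. For the energies, unless something else is named, an energy here is an electronic energy at B3LYP-D3(BJ)/def2-SVP in the gas phase, and a barrier is counted from the complex of the two partners. For the bonds, the bond orders are of Wiberg's kind, in the IAO basis.

On the shape of the path, the path runs in one stage.

Begin at the reactant end, and look at the two gaps between carbon atoms that have to close, with the energy that belongs to this arrangement. In the calculation, 4% into the stretch of the path in which the bonds change, the electronic energy at B3LYP-D3(BJ)/def2-SVP in the gas phase stands at 9.7 kcal/mol above the complex of the two partners; C2-C1 is 2.76 Å long (bond order 0.05), C3-C6 is 2.65 Å long (0.06).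

Next, look for the top of the profile. According to the computed path, the transition state comes at 32% of the stretch of the path in which the bonds change. At that place the two distances and their bond orders are the things to read: 32% into the stretch of the path in which the bonds change, the electronic energy at B3LYP-D3(BJ)/def2-SVP in the gas phase stands at 15.4 kcal/mol above the complex of the two partners; C2-C1 is 2.48 Å long (bond order 0.22), C3-C6 is 2.31 Å long (0.30). As to its character, judged by how far the bond changes have come, the transition state is early.

The height of this point is the barrier of the step. The saddle point stands for a 15.4 kcal/mol barrier in electronic energy above the complex of the two partners at B3LYP-D3(BJ)/def2-SVP in the gas phase. An energy evaluated on the same geometry yields a 17.0 kcal/mol barrier in electronic energy above the complex of the two partners at ωB97M-V/def2-TZVP//B3LYP-D3(BJ)/def2-SVP in the gas phase.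

Beyond the top, the question is where each new bond reaches the middle of its change. For one of them, C3-C6 is half changed at 44% of the stretch of the path in which the bonds change. For the other, C2-C1 is half changed at 53% of that stretch.

Last, go to the product end of the stretch. The ring atoms are now in place, and what remains to be read is the length and bond order of each new bond, and the energy relative to the starting complex. Here, 96% into the stretch of the path in which the bonds change, the electronic energy at B3LYP-D3(BJ)/def2-SVP in the gas phase stands at 43.3 kcal/mol below the complex of the two partners; C2-C1 is 1.79 Å long (bond order 0.85), C3-C6 is 1.61 Å long (0.97).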